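`Fc1cccc(/[CH:3]=[CH:8]/[CH2:7][B:4]2OCCO2)c1>>Fc1cccc([C@H:3]([CH:8]=[CH2:7])[B:4]2OCCO2)c1`

`Brc1ccc(/[CH:3]=[CH:8]/[CH2:7][B:4]2OCCO2)cc1>>Brc1ccc([C@H:3]([CH:8]=[CH2:7])[B:4]2OCCO2)cc1`

One class holds both reactions shown: taken from left to right as drawn, either one is a 1,3-borotropic shift of an allylboron compound.

Both reactions share one reacting chain, C3, C8 and C7, and one boron unit: B4 is an atom of a five-membered ring, closed by two oxygen atoms and a two-carbon bridge. On the left-hand side of the 3-fluorophenyl member and of the 4-bromophenyl member stands an allylboron compound: B4 is bonded to the methylene carbon C7, and C3 and C8 are joined by a trans double bond. On the right-hand side of each stands its isomer, with B4 bonded to C3, and with C8 and C7 forming a terminal vinyl group. C3 is there a stereocentre, carrying hydrogen, the aryl ring, B4 and C8. The right-hand side has the B4-C3 bond, which the left-hand side lacks, and B4-C7 is lost. C7-C8 rises to a double bond, and C8-C3 drops to a single bond. The one group changed is the aryl ring on C3, an atom whose bonds change, and it stands on C3 on both sides: a 3-fluorophenyl group in one member, a 4-bromophenyl group in the other. The halogen itself is further off: fluorine stands at the meta position of the ring and bromine at the para position, each counted from the ring carbon bonded to C3.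

The same structures, optimised at B3LYP-D3(BJ)/def2-SVP, are used for both kinds of energy, and the harmonic frequencies come from that level; neither the level nor the medium changes: each number is a reaction energy at B3LYP-D3(BJ)/def2-SVP in the gas phase; two reaction energies within 1.0 kcal/mol of each other are too close to call; otherwise the more negative one is named as the lower; either member's reaction energy is a difference between the reactant and the product, each at its lowest located minimum: right-hand side less left-hand side; in the free energies the temperature is 298.15 K and each molecule is an ideal gas at 1 atm.

In electronic energy, 6.0 kcal/mol is computed as the reaction energy of the 3-fluorophenyl member, 6.1 kcal/mol as that of the 4-bromophenyl member; with a difference of 0.1 kcal/mol no lower member is named.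

The reaction energies in free energy are 7.2 kcal/mol (the 3-fluorophenyl member) and 5.7 kcal/mol (the 4-bromophenyl member); the two differ by 1.5 kcal/mol, with the 4-bromophenyl member the lower.

On paper, the 4-bromophenyl member's reaction forwards and the 3-fluorophenyl member's backwards add up to an exchange, whose energy is the 4-bromophenyl member's reaction energy less the 3-fluorophenyl member's.

As the kind of energy changes, the 3-fluorophenyl member's reaction energy shifts by +1.2 kcal/mol, the 4-bromophenyl member's by -0.4 kcal/mol: the difference goes from +0.1 kcal/mol to -1.5 kcal/mol, a change of 1.6 kcal/mol.

For 88 pairs from 89 reactions of the class, this change of the kind of energy shifts a reaction energy by 0.7 kcal/mol and the difference within a pair by 1.5 kcal/mol, median sizes; in eight pairs out of ten the difference changes by at most 2.0 kcal/mol; a lower member can be named in electronic energy in 69 pairs: in free energy the same member is lower in 63, the other in none, and the call is too close in 6; this pair was itself counted.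

In the case of one more pair from this class, no correction is applied: the difference in electronic energy is taken over in free energy, and eight times out of ten that misses by 2.0 kcal/mol or less; the ranking is kept in 63 of 69 ranked pairs; in this class one reaction energy alone shifts no more than a difference changes: 0.7 kcal/mol against 1.5 kcal/mol in the median; the accuracy of the harmonic treatment is not what these counts test.

This pair's own difference changes by 1.6 kcal/mol between the two settings, within the rule's 2.0 kcal/mol; in electronic energy no lower member can be named, while in free energy the 4-bromophenyl member lies lower.

How often such an estimate holds was counted on some computed cases of the class; for further cases it may hold less often.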